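The reacting atoms and the groups on them can be read off the drawn reaction: `O=C1CC[N+:8](=[CH2:6])[N-:9]1.CN(C)C(=O)[CH:1]=[CH2:3]>>CN(C)C(=O)[C@@H:1]1[CH2:6][N:8]2CCC(=O)[N:9]2[CH2:3]1`.

As drawn, from left to right, this step is a 1,3-dipolar cycloaddition of an azomethine imine to an alkene.

Which groups sit at the reacting atoms of the azomethine imine? C6 is a methylene end, double-bonded to N8, which carries the positive formal charge. N8 is also bonded to a ring methylene group and to N9. N9 carries the negative formal charge and is bonded to a ring carbonyl carbon. N8, N9, the carbonyl carbon and two methylene carbons make up a five-membered ring.

What sits on the alkene? C1 bears one hydrogen and the dimethylcarbamoyl group, and C3 is a methylene end.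

Which bonds change? C6-C1 forms, and N9-C3 forms. C6-N8 drops to a single bond, and C1-C3 drops to a single bond.

What does the product look like? It carries no formal charges. A second five-membered ring, made of C1, C6, N8, N9 and C3, shares N8 and N9 with the first. C1 is a stereocentre there, with the dimethylcarbamoyl group on it.

What shape does the transition state have? It is exo, with the carbonyl of the dimethylcarbamoyl group s-trans to the reacting C1-C3 double bond.

One level serves throughout, B3LYP-D3(BJ)/def2-SVP, and the energies are electronic; as its zero a barrier has the separated molecules; no structure was relaxed in a solvent model: each such model acts on the gas-phase geometries as they are. For this step a barrier of 3.5 kcal/mol in the gas phase stands beside one of 6.2 kcal/mol in a conductor-like polarizable continuum model of toluene; that makes a shift of +2.7 kcal/mol. Looking at all 222 counted steps of this class, the barrier shifts by a median of +1.6 kcal/mol, in eight of ten steps by +0.8 kcal/mol to +2.6 kcal/mol; this step belongs to those counted and lies above that span. If a further step of this class is in question, the class's rule gives that step's barrier in the conductor-like model of toluene as the one in the gas phase plus 1.6 kcal/mol, in most cases within 1.0 kcal/mol, the span's greatest distance from the median; the margin is on the shift alone, not on how true the continuum model is; with 1.0 kcal/mol of margin on 1.6 kcal/mol, eight cases of ten share the sign of the shift, while its size runs from +0.8 kcal/mol to +2.6 kcal/mol. On the present step 3.5 kcal/mol plus 1.6 kcal/mol comes out at 5.1 kcal/mol, beside 6.2 kcal/mol computed in the conductor-like model of toluene, a distance of 1.1 kcal/mol, outside the margin; had nothing been added, 2.7 kcal/mol would lie between the two.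

How often such an estimate holds was counted on some computed cases of the class; for further cases it may hold less often.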